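On seeing `c1c(c(ccc1Cl)/[CH:9]=[CH:5]/[C@@H:4]1OC(=O)C[C@](O)(C1)C)Cl.C1(=O)[N:6]([O:1])C(c2ccccc12)=O>>C[C@]1(O)CC(=O)O[C:4](/[CH:5]=[CH:9]/c2c(Cl)cc(Cl)cc2)C1.[N:6]1([OH:1])C(=O)c2ccccc2C1=O`, the forecaster reasoned that the oxygen radical should pull H4 off C4. The forecaster had the structures, the bonds that change, the method and what was asked, but no number. C4 was expected to be an unusually weak site. The forecaster reasoned that the new carbon radical would spread through the C5-C9 double bond into the dichlorophenyl ring. The ring oxygen on C4 was thought to add some further help through its lone pair. The forecaster argued that acylation of that oxygen should weaken this donation. The new oxygen-hydrogen bond should be stronger than the carbon-hydrogen bond it replaces, and the forecaster concluded that the transition state should be slightly early. The forecaster reasoned that an electrophilic oxyl radical should draw some help from polar effects, with the two chlorines and the acyloxy group taking a little of it away.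

For the height of the barrier, the forecaster assumed a moderate electronic value for this radical at a site like C4. The forecaster reasoned that counting from the two partners already together should spare the barrier the full cost of bringing them together. A tighter transition state should still add a little through lost soft modes. Lost zero-point energy in the stretching mode should take a little off.

The forecaster pictured the hydrogen about equally shared by C4 and O1. Oxygen-hydrogen bonds were thought to be intrinsically shorter than carbon-hydrogen bonds, so an even transfer would put the hydrogen closer to oxygen. The forecaster reasoned that the early character should offset this, which would leave the carbon side slightly the shorter of the two.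

The reaction is a hydrogen atom transfer to the phthalimide N-oxyl radical.

Geometries and energies were produced by a neural network potential, OrbMol v2. The potential stands in for ωB97M-V with def2-TZVPD. Electronic energies were corrected by a small network trained on similar steps at the potential's target DFT level. Throughout, gas-phase free energy (298 K, 1 atm, Grimme's treatment of low modes) is meant, counted from the partners' complex.

The step carries a barrier of 13.9 kcal/mol. The blind guess of 12.0 kcal/mol for the barrier came out 1.9 kcal/mol too low. Alongside stands a -12.1 kcal/mol reaction energy between the two end minima, where the products stay together as one complex. The barrier counts from one arrangement and conformer of the partners, and a lower one is not ruled out.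

Next, the bonds around the hydrogen. The chain on C4 shows C4-C5 at 1.49 Å at the start of the path, C4-C5 at 1.45 Å at the saddle point and C4-C5 at 1.36 Å at the end of the path. One bond further out, the structures have C5-C9 of length 1.33 Å at the start of the path, C5-C9 at 1.35 Å at the saddle and C5-C9 at 1.40 Å at the product end of the path. The radical partner shows N6-O1 at 1.25 Å at the start of the path, N6-O1 at 1.31 Å in the transition structure and N6-O1 at 1.36 Å at the path's product end.

Now the hydrogen itself. On the oxygen side, the optimised structure shows an H4-O1 separation of 1.30 Å at the saddle point. The forecast of 1.28 Å for H4-O1 came out 0.02 Å too short. The carbon side sets C4-H4 at 1.10 Å at the path's reactant end beside C4-H4 of length 1.28 Å in the transition state. The guess of 1.25 Å for C4-H4 was 0.03 Å too short. The drawing leaves out a hydrogen bond from the former H4 to a carbonyl oxygen (three bonds from C4), present at the end. The correction enters the electronic energy only, and the thermal terms are the potential's own.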